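A: `CC1(C)N[N:1]([CH:11]=[CH2:9])[C:3]1=[CH2:12]>>CC(C)(N/[N:1]=[CH:11]/[CH3:9])[C:3]#[CH:12]` is the first reaction, and `[H]/N=[C:6]([O:8]O)/[CH:10]=[CH:14]\O>>N=[C:6]=[CH:10][CH:14](O)[O:8]O` is the second reaction. When a four-membered ring bearing a vinyl group opens to an alkyne with a hydrogen shift, and a hydroperoxy group moves along an enol chain to leave a ketenimine, do the two barriers lie close together at both ends of the series from electronic energy to free energy?

B: Take the ring in the first reaction. Name what stands around it, starting from N1.

A: The reactant, `CC1(C)N[N:1]([CH:11]=[CH2:9])[C:3]1=[CH2:12]`, holds a four-membered ring of two nitrogens and two carbons. N1 is bonded to the ring nitrogen that carries a hydrogen, and that nitrogen is bonded to a carbon with two methyl groups. This dimethyl carbon is bonded to C3, and C3 is bonded to N1, which closes the ring. Outside the ring, C3 carries a double bond to C12, a methylene end with two hydrogens, one of them H12. N1 carries the vinyl group, with C11 bonded to N1 and C9 as its terminal methylene.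

B: Follow H12 from C12 and tell me what the ring does.

A: C12-H12 breaks and C9-H12 forms, and H12 ends up on the vinyl end. N1-C3 breaks in the same step, and the ring is gone. C3-C12 rises to a triple bond, C11-N1 rises to a double bond, and C9-C11 drops to a single bond. The product, `CC(C)(N/[N:1]=[CH:11]/[CH3:9])[C:3]#[CH:12]`, is an open chain. The dimethyl carbon now bears a terminal alkyne, C3 and C12, and stays bonded to the nitrogen with its hydrogen, which stays bonded to N1. N1 is double-bonded to C11, and C9 is now a methyl group on C11 with three hydrogens. C12 keeps one hydrogen. At the end there is an alkyne and a carbon-nitrogen double bond that the reactant lacked, a third methyl group, and no ring.

B: C3 keeps its bond to the dimethyl carbon. Count the atoms that take part in the shift.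

A: At the transition state the reacting atoms form a ring of six atoms: H12, C12, C3, N1, C11 and C9. The dimethyl carbon and the nitrogen that bears a hydrogen have no bond that forms or breaks.

B: Now the second reaction. Start at C6 and say what it carries.

A: The reactant, `[H]/N=[C:6]([O:8]O)/[CH:10]=[CH:14]\O`, has no ring. C6 is an imine carbon: it carries a double bond to a nitrogen with one hydrogen, the hydroperoxy group through O8, and C10. C10 is double-bonded to C14, and C14 bears a hydroxyl group. That end of the chain is an enol. C10 and C14 each carry one hydrogen.

B: O8 leaves C6. Take it through the bonds.

A: C6-O8 breaks and C14-O8 forms, and the hydroperoxy group moves whole from C6 to C14, with its oxygen-oxygen bond intact. C14-C10 drops to a single bond and C6-C10 rises to a double bond. The imine double bond stays, and in the product, `N=[C:6]=[CH:10][CH:14](O)[O:8]O`, the nitrogen, C6 and C10 make up a ketenimine unit. C14 is now a carbon with a hydroxyl group, a hydroperoxy group and a hydrogen. The enol is gone, and two oxygens stand on one carbon. At the transition state the reacting atoms form a ring of four atoms: C6, C10, C14 and O8.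

B: Set the two drawings side by side, hydrogen against hydroperoxy group at the moving end.

A: In each reaction one atom changes its carbon partner, and a double bond moves along the chain. In the first reaction two bonds break and one forms; in the second reaction one breaks and one forms. The first reaction loses a ring and gains a triple bond; the second reaction has no ring in either drawing and ends with two double bonds on one carbon. The first reactant has nine heavy atoms: seven carbons and two nitrogens. The second reactant has seven: three carbons, three oxygens and one nitrogen. Off the first drawing come six hydrogens on the methyl groups, one on nitrogen, three on the vinyl group and two on the methylene end. Off the second drawing come one hydrogen on the imine nitrogen, one on the hydroperoxy group, one on the hydroxyl group and one on each of the two enol carbons. For the ring opening and the oxygen shift, in the first reaction a hydrogen is among the atoms whose bonds form or break, in the second reaction none is; both start from one molecule and end as one; the two are paired because their electronic barriers lie within 5.0 kcal/mol, their heavy atoms within three, they share no molecule and are not of one class.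

B: H12 travels from C12 to C9. O8 travels from C6 to C14.

A: The level is ωB97M-V/def2-TZVP on geometries from B3LYP-D3(BJ)/def2-SVP in the gas phase throughout; each barrier is counted from the minimum at the reactant end of the path. Temperature 298.15 K; zero-point and thermal terms from a frequency calculation at B3LYP-D3(BJ)/def2-SVP. For the first reaction, in kcal/mol: 57.4 in electronic energy, 53.6 with zero-point energy, 53.2 as an enthalpy, 54.3 as a free energy (harmonic, 1 atm), 54.2 as a free energy (low modes after Grimme, 1 M). From electronic energy to free energy, the second reaction's barrier in kcal/mol reads 57.1 (electronic energy), 54.6 (zero-point energy added), 54.3 (enthalpy), 55.3 (free energy, harmonic, 1 atm), 55.1 (free energy, low modes after Grimme, 1 M).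

B: The ring with its methyl groups is one molecule on the left of its arrow, and the hydroperoxy compound is one molecule on the left of its arrow.

A: Moving the standard state from 1 atm to 1 M leaves both free-energy barriers as they are: in each reaction one species goes in and one saddle point comes out. What is left of the last step once the standard state is set aside, -0.1 in the first reaction and -0.2 kcal/mol in the second, is the low modes' treatment after Grimme. The two barriers lie within 1.0 kcal/mol of each other at both ends of the series, in electronic energy and in free energy (low modes after Grimme, 1 M). Step by step, the first reaction's barrier less the second's changes by -1.3 with zero-point energy, by -0.1 on the way to enthalpy, by +0.1 on the way to free energy and by +0.1 kcal/mol in the last step: together -1.2 kcal/mol, from +0.3 kcal/mol in electronic energy to -0.9 kcal/mol in free energy (low modes after Grimme, 1 M); a plus raises the first reaction's barrier against the second's. Of the four steps zero-point energy moves the gap most; in 74 of every 100 pairs of this kind (a hydrogen at the changing bonds in one reaction alone; both from one molecule to one) drawn as this one is, computed alike, in which one step leads at all, the same step leads. Zero-point energy shifts the first reaction's barrier by -3.8 and the second reaction's by -2.5 kcal/mol; 1.3 kcal/mol lies between the two steps, and the lower one is the first reaction's.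

B: C12-H12 sits on the methylene end of the double bond at C3, outside the four-membered ring.

A: The first reaction has twelve modes above 2,500 cm-1 in the reactant and eleven at the saddle point; the second has five and five; in both the first count equals the number of bonds to hydrogen atoms; C12-H12, the one bond to hydrogen that breaks in the first reaction, stands beside one such mode that is missing at its saddle point; the second reaction has no bond to hydrogen that breaks and keeps every such mode. Split into the stretches of bonds to hydrogen and everything else, the first reaction's zero-point step has -4.6 from the modes above 2,500 cm-1 and +0.8 kcal/mol from all other modes together, the second's -0.2 and -2.3 kcal/mol: the part of the modes above 2,500 cm-1 is the lower in the first reaction, by 4.4 kcal/mol. With the hydrogen shift beside the oxygen shift, as in 79 of 100 pairs of this kind, the reaction with a hydrogen among the atoms whose bonds form or break has the lower zero-point step; this share is counted over all pairs of the kind, and asks only which zero-point step is the lower. The modes above 2,500 cm-1 are the stretches of the bonds to hydrogen; in the first reaction the hydrogen whose bond breaks has no such stretch at the saddle point, and that stretch's zero-point energy comes off the barrier; all other modes together take back 3.1 kcal/mol of the 4.4 kcal/mol that the modes above 2,500 cm-1 put between the two zero-point steps.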